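`C/[N:3]=[C:7](N)/[C:5](C)=[CH:2]/N`

C2-N3 is the one bond that has to be made in the step `C/[N:3]=[C:7](N)/[C:5](C)=[CH:2]/N>>C[N:3]1[C:7](N)=[C:5](C)[C@@H:2]1N`; the other changes are changes of order, at C5-C2, C7-C5 and C7-N3. By its class are meant the steps of two public data sets, computed anew, that share its pattern of bonds formed, broken and changed in order between the same elements.

What is the reactant? It is an open chain of four reacting atoms, N3, C7, C5 and C2, joined in that order. A double bond links N3 to C7, a second double bond links C5 to C2, and a single bond links C7 to C5. The two ends of the chain are unconnected, and neither side of the reaction carries a formal charge.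

What sits at those atoms? N3 carries a methyl group. C7 carries an amino group, C5 a methyl group, and C2 a hydrogen and a second amino group. All of these substituents stay on their atoms in the step; no hydrogen moves from one atom to another.

Which atoms meet, and what becomes of the double bonds? The two chain ends, N3 and C2, are the atoms that join, and C2-N3 forms. C7-N3 drops to a single bond. C7-C5 rises to a double bond. C5-C2 drops to a single bond. At the saddle point the reacting atoms form a ring of four atoms.

What does the product hold that the reactant lacks? It holds a four-membered ring of one nitrogen and three carbons, closed by the new bond. N3 is now a ring nitrogen with three single bonds, to its methyl group, C7 and C2. The one double bond left lies in the ring, between C7 and C5, with the amino group on C7 and the methyl group on C5. C2 bears its hydrogen and amino group on a saturated ring carbon, a stereocentre in the drawn product.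

Barriers from the minimum at the reactant end of the path, in electronic energy, in the gas phase, on geometries optimised at B3LYP-D3(BJ)/def2-SVP. 36.4 kcal/mol at B3LYP/def2-SVP, 36.8 kcal/mol at B3LYP-D3(BJ)/def2-SVP: this step's barrier moves by +0.4 kcal/mol between the two. Its class, 261 steps computed alike, has a median of -0.1 kcal/mol for that change, with eight of ten from -0.7 kcal/mol to +0.4 kcal/mol: this step lies at the upper edge of that span. Between B3LYP/def2-SVP and B3LYP-D3(BJ)/def2-SVP the class's median move is small, -0.1 kcal/mol: on a next step of this class computed alike it is the allowance that counts: 0.6 kcal/mol around the barrier at B3LYP/def2-SVP with the median added, as in eight of ten or more of these steps. For this step too the sum came within the allowance: 36.3 kcal/mol, 0.5 kcal/mol from its barrier at B3LYP-D3(BJ)/def2-SVP; taken as it is, the barrier at B3LYP/def2-SVP misses that at B3LYP-D3(BJ)/def2-SVP by 0.4 kcal/mol; this step is itself among the 261 steps counted.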